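A: The bonds to read off `FC(F)[C@H:5]1[CH:9]=[CH:4][O:1]1>>FC(F)/[CH:5]=[CH:9]/[CH:4]=[O:1]` are these: O1-C5 breaks, O1-C4 rises to a double bond, C9-C5 rises to a double bond, and C4-C9 drops to a single bond. The step drawn here, read from left to right, is a four-electron ring opening of a 2H-oxete.

B: The reactant holds a four-membered ring. C5 bears the difluoromethyl group, and O1 is bonded to both C5 and C4. In the product O1 is bonded to C4 alone, as a carbonyl oxygen, and the chain runs from C4 through C9 to C5. What is open, then? How high is the saddle point between these two structures? When someone quotes "the barrier", which number do they mean? Which way does each change in the kind of energy move that number, and by how much?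

A: We need a convention before any number: the level is ωB97M-V/def2-TZVP//B3LYP-D3(BJ)/def2-SVP in the gas phase and the energies are given in electronic energy, unless something else is named; a barrier is counted from the reactant at its lowest located minimum.

B: So what is the bare electronic figure?

A: The calculation finds a barrier of 31.1 kcal/mol in electronic energy above the reactant at its lowest located minimum at ωB97M-V/def2-TZVP//B3LYP-D3(BJ)/def2-SVP in the gas phase.

B: Take zero-point energy next. Which way does it go?

A: Going from electronic energy to electronic energy with zero-point energy at B3LYP-D3(BJ)/def2-SVP in the gas phase lowers the barrier, counted from the reactant at its lowest located minimum, by 1.7 kcal/mol. The step then carries a barrier of 29.4 kcal/mol in electronic energy with zero-point energy above the reactant at its lowest located minimum at ωB97M-V/def2-TZVP//B3LYP-D3(BJ)/def2-SVP in the gas phase.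

B: And enthalpy?

A: Going from electronic energy to enthalpy at B3LYP-D3(BJ)/def2-SVP in the gas phase lowers the barrier, counted from the reactant at its lowest located minimum, by 1.7 kcal/mol. The step comes out with a barrier of 29.4 kcal/mol in enthalpy above the reactant at its lowest located minimum at ωB97M-V/def2-TZVP//B3LYP-D3(BJ)/def2-SVP in the gas phase.

B: Before the free energies, what is the quantity itself?

A: It is the gap between the saddle point and the reactant with all thermal terms counted, at a stated temperature and standard state, and it is the quantity that enters a rate expression. Going from electronic energy to free energy (harmonic, 1 atm) at B3LYP-D3(BJ)/def2-SVP in the gas phase lowers the barrier, counted from the reactant at its lowest located minimum, by 2.3 kcal/mol. The saddle point stands at a barrier of 28.8 kcal/mol in free energy (harmonic, 1 atm) above the reactant at its lowest located minimum at ωB97M-V/def2-TZVP//B3LYP-D3(BJ)/def2-SVP in the gas phase.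

B: The low modes are the next choice. What do they change?

A: Going from electronic energy to free energy (low modes after Grimme, 1 atm) at B3LYP-D3(BJ)/def2-SVP in the gas phase lowers the barrier, counted from the reactant at its lowest located minimum, by 1.9 kcal/mol. The saddle point has a barrier of 29.2 kcal/mol in free energy (low modes after Grimme, 1 atm) above the reactant at its lowest located minimum at ωB97M-V/def2-TZVP//B3LYP-D3(BJ)/def2-SVP in the gas phase.

B: And the standard state?

A: For that choice the calculation has a barrier of 28.8 kcal/mol in free energy (harmonic, 1 M) above the reactant at its lowest located minimum at ωB97M-V/def2-TZVP//B3LYP-D3(BJ)/def2-SVP in the gas phase. Beside it stands a barrier of 29.2 kcal/mol in free energy (low modes after Grimme, 1 M) above the reactant at its lowest located minimum at ωB97M-V/def2-TZVP//B3LYP-D3(BJ)/def2-SVP in the gas phase.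

B: Where does the step lead?

A: The step has a reaction energy in electronic energy between the minima at the two ends of the path at B3LYP-D3(BJ)/def2-SVP in the gas phase that comes to -26.2 kcal/mol. It also has a reaction energy in electronic energy between the minima at the two ends of the path at ωB97M-V/def2-TZVP//B3LYP-D3(BJ)/def2-SVP in the gas phase that comes to -22.2 kcal/mol.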